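`C[CH:4]=[N+:3]=[N-:8].COC[C:6]#[C:5]C>>COC[C:6]1=[C:5](C)[C@H:4](C)[N:3]=[N:8]1`

`CC(=O)[CH:4]=[N+:3]=[N-:8].COC[C:6]#[C:5]C>>COC[C:6]1=[C:5](C)[C@H:4](C(C)=O)[N:3]=[N:8]1`

The pair shown is made of two reactions of a single class: each time, from left to right as drawn, a 1,3-dipolar cycloaddition of a diazo compound to an alkyne.

What stays the same on the left of both the methyl member and the acetyl member is the alkyne: C5 and C6 are joined by a triple bond, C5 carries a methyl group and C6 a methoxymethyl group. The other molecule on the left is in each case a diazo compound, a chain of C4, N3 and N8, with C4 double-bonded to N3, N3 double-bonded to N8, a formal plus charge on N3 and a formal minus charge on N8. On the right of each reaction stands one molecule, a five-membered ring of C4, C5, C6, N8 and N3, with the formal charges gone. The right-hand side has two bonds that the left-hand side lacks: C4-C5 forms, and N8-C6 forms. C4-N3 drops to a single bond, and C5-C6, a triple bond on the left, is a double bond in the ring. No pair of atoms bonded on the left is parted on the right. The one group that changes sits on C4: the methyl member has a methyl group there, the acetyl member an acetyl group, whose carbonyl carbon is the atom bonded to C4. On the left this is the diazo carbon; on the right it is the ring carbon between N3 and C5. On both sides the group stands directly on an atom whose bonds change.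

At neither level is a structure relaxed again: reactants and products stand as optimised at B3LYP-D3(BJ)/def2-SVP; gas phase and electronic energy are common to the four reaction energies; lower means more negative or less positive, and a lower member is named only where the two differ by more than 1.0 kcal/mol; one definition serves both members: right-hand side less left-hand side, taken between the separate, relaxed molecules of the two sides.

The methyl member's reaction energy at B3LYP-D3(BJ)/def2-SVP amounts to -56.6 kcal/mol, the acetyl member's to -48.0 kcal/mol; the difference comes to 8.6 kcal/mol, and the lower value belongs to the methyl member.

At B3LYP-D3(BJ)/def2-TZVP, -50.8 kcal/mol is computed as the reaction energy of the methyl member, -40.6 kcal/mol as that of the acetyl member: a difference of 10.2 kcal/mol, and the methyl member lies lower.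

The difference, the acetyl member's reaction energy less the methyl member's, is itself a reaction energy: that of a formal exchange, the acetyl member's reaction run forwards and the methyl member's run backwards.

From B3LYP-D3(BJ)/def2-SVP to B3LYP-D3(BJ)/def2-TZVP, +5.8 kcal/mol is the shift of the methyl member's reaction energy and +7.4 kcal/mol that of the acetyl member's; the difference between the two changes by 1.6 kcal/mol, from +8.6 kcal/mol to +10.2 kcal/mol.

In this class, where 566 pairs of 491 reactions are counted, the median shift of a reaction energy is 5.3 kcal/mol in size, the median change of a difference 0.6 kcal/mol; eight in ten differences change by 1.2 kcal/mol or less; ranking is possible at B3LYP-D3(BJ)/def2-SVP for 448 pairs: at B3LYP-D3(BJ)/def2-TZVP the ranking comes out the same in 390, opposite in 3, too close to call in 55; this pair was itself counted for the class.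

For a pair of the class that was not counted, carry the difference at B3LYP-D3(BJ)/def2-SVP over unchanged; eight times out of ten the difference at B3LYP-D3(BJ)/def2-TZVP lies within 1.2 kcal/mol of that; of the 448 ranked pairs the ranking survives in 390; one reaction energy alone shifts by 5.3 kcal/mol in the median, at least double the 0.6 kcal/mol of a difference; what is measured is the change of level, not the error of either level.

This pair: a change of 1.6 kcal/mol in the difference, outside the 1.2 kcal/mol that covers eight pairs in ten; the ranking is the same both times: the methyl member lies lower at B3LYP-D3(BJ)/def2-SVP and at B3LYP-D3(BJ)/def2-TZVP.

How often such an estimate holds was counted on some computed cases of the class; for further cases it may hold less often.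

On the same geometries the more reliable ωB97M-V/def2-TZVP gives reaction energies of -58.9 kcal/mol for the methyl member and -49.5 kcal/mol for the acetyl member.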